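Notes to self on `CCO/[CH:9]=[CH:6]\[CH2:2][O:3][CH:8]=[CH2:1]>>CCO[C@@H:9]([CH2:1][CH:8]=[O:3])[CH:6]=[CH2:2]`. Start with what the drawing shows. The reactant `[CH2:1]=[CH:8][O:3][CH2:2]/[CH:6]=[CH:9]\OCC` has a vinyl group, C1 and C8, hanging on O3. O3 is bonded to the methylene carbon C2, and C2 sits next to the double bond between C6 and C9. C9 carries an ethoxy group, and that alkene is drawn cis. In the product `[CH2:2]=[CH:6][C@H:9]([CH2:1][CH:8]=[O:3])OCC` the ethoxy group is still on C9, which has become a stereocentre, C8 is an aldehyde carbon, and C2 is a terminal alkene carbon.

The bond bookkeeping: C1-C9 forms and O3-C2 breaks. C8-O3 rises to a double bond, and so does C2-C6. C1-C8 drops to a single bond, C6-C9 likewise. The reacting atoms O3, C8, C1, C9, C6 and C2 make a ring of six atoms at the transition state, in a chair shape.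

What would one expect from the structures alone? The forecaster reasoned that the ethoxy group on C9 donates electrons into the allyl part. It thought that this would support positive character growing there as the carbon-oxygen bond stretches, so the break should run ahead of the new carbon-carbon bond. The forecaster argued that this should bring the barrier below that of the unsubstituted parent ether. It reasoned that the cis alkene would put the ethoxy group pseudoaxial in the chair, and that this would cost back part of the lowering. The forecaster expected delocalisation over all six atoms to persist throughout, so the step should pass through one transition state with no intermediate. It judged that the transition state would sit in the middle of the path.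

Now the calculation. Conventions for everything below: the level is B3LYP-D3(BJ)/def2-SVP in the gas phase and the energies are given in electronic energy, unless something else is named; a barrier is counted from the minimum at the reactant end of the path. Also, bond orders are Wiberg bond orders in the IAO basis and charges are IAO charges.

On the way up, the thing to look at is the pair C1-C9 and O3-C2: at 23% of the stretch of the path in which the bonds change the electronic energy at B3LYP-D3(BJ)/def2-SVP in the gas phase is 22.6 kcal/mol above the minimum at the reactant end of the path, with C1-C9 at 2.62 Å (bond order 0.11), O3-C2 at 1.81 Å (0.60). Next question: where is the top? In the computed path the transition state lies at 41% of the stretch of the path in which the bonds change. The climb to it comes out as a 26.1 kcal/mol barrier in electronic energy above the minimum at the reactant end of the path at B3LYP-D3(BJ)/def2-SVP in the gas phase. A single point on the same geometry gives a 31.5 kcal/mol barrier in electronic energy above the minimum at the reactant end of the path at ωB97M-V/def2-TZVP//B3LYP-D3(BJ)/def2-SVP in the gas phase. On the height, the blind forecast of 24.0 kcal/mol for the barrier in electronic energy above the minimum at the reactant end of the path at B3LYP-D3(BJ)/def2-SVP in the gas phase lies 2.1 kcal/mol under the calculated value.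

Just past the top, look at the same two bonds again: at 50% of the stretch of the path in which the bonds change the electronic energy at B3LYP-D3(BJ)/def2-SVP in the gas phase is 25.1 kcal/mol above the minimum at the reactant end of the path, with C1-C9 at 2.35 Å (bond order 0.36), O3-C2 at 2.15 Å (0.24).

How are the two changes placed relative to each other over the whole stretch? For the breaking bond, O3-C2 reaches half of its change at 32% of the stretch of the path in which the bonds change. For the forming bond, C1-C9 reaches half of its change at 60% of that stretch. The sequence: the blind forecast that O3-C2 would change before C1-C9 along the path holds: along the path C1-C9 lags behind O3-C2. The forecast that the transition state would be central holds: judged by how far the bond changes have come, the transition state is central. As to the course of the path, the forecast that the path would run in one stage holds: along the path the bonds change in one stage.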